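Start with what you can read off the drawings. Here is the furan, `CO[c:8]1o[cH:4][cH:5][cH:9]1`: a methoxy group sits on C8, and the ring oxygen joins C8 to C4. Here is the aldehyde, `c1coc(C[CH:2]=[O:1])n1`: C2 and O1 make up the carbonyl group, and a methylene group on C2 carries an oxazol-2-yl ring. What must happen? Look at the whole reaction, `CO[c:8]1o[cH:4][cH:5][cH:9]1.c1coc(C[CH:2]=[O:1])n1>>CO[C@:8]12O[C@H:4]([CH:5]=[CH:9]1)[C@H:2](Cc1ncco1)[O:1]2`: C4-C2 forms and C8-O1 forms.

Now make the one change. Swap the oxazol-2-yl ring for a 2-furyl ring, and the aldehyde becomes `c1coc(C[CH:2]=[O:1])c1`. Where does that change sit? It sits further off than the atoms next to the reacting ones: the ring hangs on the methylene carbon, and that carbon is the neighbour of C2. The methoxyfuran stays as it was.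

What would you expect from these structures alone? The forecaster reasoned that the oxazole ring would be the more electron-poor of the two and would pull on C2 through the methylene carbon. That pull should make the aldehyde carbon a slightly better acceptor. The forecaster judged that the saturated carbon would keep this electronic reach weak. It concluded that the oxazol-2-yl member would have the marginally lower barrier, and it expected the two barriers to effectively coincide.

Unless something else is named, barriers are counted from the separated molecules and given in electronic energy, in the gas phase, at ωB97M-V/def2-TZVP//B3LYP-D3(BJ)/def2-SVP. The blind forecast that the two barriers would come out about the same does not hold: the barrier in electronic energy above the separated molecules at ωB97M-V/def2-TZVP//B3LYP-D3(BJ)/def2-SVP in the gas phase for the oxazol-2-yl member, 10.9 kcal/mol, is lower than that for the 2-furyl member, 12.0 kcal/mol. On the size of the gap, the blind forecast of 0.6 kcal/mol for the gap between the two barriers in electronic energy above the separated molecules at ωB97M-V/def2-TZVP//B3LYP-D3(BJ)/def2-SVP in the gas phase came out 0.5 kcal/mol too small. Read from one member to the other, the barrier in electronic energy above the separated molecules at ωB97M-V/def2-TZVP//B3LYP-D3(BJ)/def2-SVP in the gas phase of the oxazol-2-yl member lies 1.1 kcal/mol below that of the 2-furyl member.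

Now go to the transition states, where you can ask how far each new bond has come. The bond orders are of Wiberg's kind, in the IAO basis and the charges are IAO charges, at B3LYP-D3(BJ)/def2-SVP. Begin at C2, the atom nearest the change: how does C4-C2 stand against C8-O1? At the transition state of the oxazol-2-yl member, C8-O1 is less advanced than C4-C2. And with the 2-furyl ring in place? C4-C2 is further along than C8-O1 at the transition state of the 2-furyl member. Now set the two members beside each other, distance by distance and atom by atom: the two members are about the same in the C4-C2 distance, the C8-O1 distance, the charge on C4, the charge on C8, the charge on C2 and the charge on O1, all at the transition state. Where on the path do these saddle points lie? The transition state is central in both members. And where does the step end? The reaction energy in electronic energy between the separate, relaxed molecules of the two sides at ωB97M-V/def2-TZVP//B3LYP-D3(BJ)/def2-SVP in the gas phase for the 2-furyl member, -8.5 kcal/mol, and that for the oxazol-2-yl member, -8.9 kcal/mol, are about the same. Finally, take the two barriers at the level of the geometries: the barrier in electronic energy above the separated molecules at B3LYP-D3(BJ)/def2-SVP in the gas phase for the 2-furyl member, 9.9 kcal/mol, is higher than that for the oxazol-2-yl member, 8.4 kcal/mol.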